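A: The forecaster could see the structures and the list of bonds that change, and it could see no number from the calculation. The drawn step is `CC(C)(C)O[C@:2](Oc1ccccc1)([N@@H+:6]1CCC[C@@](O)(c2ccc(O)c(O)c2)C1)[O-:8].[nH:9]1cccc[c:4]1=[O:5]>>[C@@:2](Oc1ccccc1)([N:6]1CCC[C@](C1)(c1cc(c(O)cc1)O)O)([OH:8])OC(C)(C)C.[n:9]1cccc[c:4]1[OH:5]`.

A: The step is a proton relay via 2-pyridone that turns a zwitterionic tetrahedral adduct into the neutral form.

B: What can anyone read off the drawing?

A: In the substrate, C2 carries O8 with a formal negative charge, and N6 carries H6 with a formal positive charge. In the pyridone, N9 carries H9 and C4 bears O5. Two bonds form, O8-H9 and H6-O5. Two bonds break, N6-H6 and N9-H9.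

B: How did the forecaster reason toward the height of the barrier?

A: The forecaster reasoned that the charge separation in the substrate would be very costly in the gas phase. It reasoned that the step would neutralise that charge. The forecaster assumed that both proton pairs would be preorganised, and it expected little heavy-atom motion. The forecaster concluded that the barrier should be low.

B: And the two lengths it committed to?

A: The forecaster judged O8 to be the strongest base present. It expected H9 to sit largely on O8 at the saddle, with O8-H9 only moderately stretched beyond a normal hydroxyl length. It thought that O5 would be a weak base until H9 left, so N6-H6 should be appreciably stretched, with H6 moving toward the middle.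

B: What stands behind the calculated values?

A: The origin of both geometries and energies is OrbMol v2, a neural network potential. Counting starts at the minimum on the reactant side, in gas-phase electronic energy; in that minimum the molecules form a single complex.

B: How high is the step, then?

A: The computation gives a barrier that comes to 5.5 kcal/mol. The blind forecast of 3.0 kcal/mol for the barrier proved 2.5 kcal/mol too low. Only one starting arrangement and conformer of the partners was followed.

B: Take H9. How far has its transfer come at the saddle point?

A: Bond orders are Wiberg values, computed with GFN2-xTB. For this proton the saddle point shows an O8-H9 bond order of 0.50 in the transition state beside an N9-H9 bond order of 0.35. On the side of N9, the reactant has N9-H9 at 1.05 Å at the reactant end of the path, and the saddle point has an N9-H9 distance of 1.36 Å at the saddle point. On the side of O8, the product has an O8-H9 separation of 0.99 Å at the path's product end, and the saddle point has an O8-H9 separation of 1.15 Å in the transition structure. The guess of 1.15 Å for O8-H9 came out right to the printed digit.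

B: And the two bonds to carbon whose order goes down?

A: The saddle point has a C2-O8 bond order of 1.13 and an O5-C4 bond order of 1.39.

B: Now H6.

A: Here the saddle point shows an H6-O5 bond order of 0.20 beside an N6-H6 bond order of 0.69. On the side of O5, the product has H6-O5 at 1.00 Å at the path's end, and the saddle point has H6-O5 measuring 1.47 Å in the transition state. On the side of N6, the reactant has an N6-H6 separation of 1.04 Å in the path's first minimum, and the saddle point has N6-H6 of length 1.10 Å at the saddle. The forecast of 1.25 Å for N6-H6 lay 0.15 Å too long. The potential mimics ωB97M-V in def2-TZVPD. A correction fitted to DFT on related steps lowered the energy of the saddle point by three tenths of a kcal/mol. Electronic energies contain no zero-point energy, while a hydrogen moves in this step.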